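What the forecaster could see: the two structures, the bonds that change, the level, the medium and the question. What it could not see: any number from the calculation. So I start where it started, with the drawing. The step as drawn is `C[Si](C)(C)O/[CH:5]=[CH:8]/[CH2:1][B:3]1OCCO1>>C[Si](C)(C)O[C@H:5]([CH:8]=[CH2:1])[B:3]1OCCO1`.

The step drawn here, read from left to right, is a 1,3-borotropic shift of an allylboron compound.

Reading the left side, B3 is bonded to the methylene carbon C1, C1 is bonded to C8, and C8 is double-bonded to C5. C5 carries the trimethylsilyloxy group. Reading the right side, B3 is bonded to C5, which keeps that oxygen, and C8 is double-bonded to C1, now a terminal methylene. The ring around boron has five members, two of them oxygen atoms, and it is drawn alike on both sides. So B3-C5 forms and B3-C1 breaks. C1-C8 rises to a double bond and C8-C5 drops to a single bond.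

The forecaster pictured boron bridging C1 and C5 over C8 with its empty p orbital reaching toward both ends. The forecaster reasoned that the two ring oxygens already fed that empty orbital. That donation should weaken the bridging contact at the saddle point and should raise the barrier above that of a simple dialkylboron. Both boron-carbon distances were expected to stretch by a like amount from a normal single bond. The forecaster reasoned that the two bonds were of one type and that the two allyl ends were similar. It concluded that the transition state should be close to symmetric and that it should stand central on the path.

Now the computed saddle point, beginning with the forming side, which shows B3-C5 measuring 1.58 Å at the product end of the path and B3-C5 measuring 1.80 Å at the transition state. The forecast of 2.22 Å for B3-C5 was 0.42 Å too long. On the breaking side the computed geometry has B3-C1 measuring 1.57 Å at the reactant end of the path and B3-C1 measuring 1.89 Å at the transition state. The forecast of 2.18 Å for B3-C1 was 0.29 Å too long. B3-C1 at the transition state, 1.89 Å, is longer than B3-C5, 1.80 Å.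

Next, the electrons. The charges are IAO charges and the bond orders are of Wiberg's kind, in the IAO basis, at B3LYP-D3(BJ)/def2-SVP. How far has each bond come? The two boron-carbon contacts carry a bond order of 0.54 for B3-C5 at the transition state and a bond order of 0.48 for B3-C1. Inside the carbon chain the saddle point has a bond order of 1.29 for C1-C8 and a bond order of 1.21 for C8-C5. Put as progress, B3-C5 has made 57% of its change in bond order, and B3-C1 has made 51% of its change in bond order. The two forming and breaking bonds have made 54% of their change in bond order on average, and the calculation reports a synchronicity of 0.94 at the transition state. The blind forecast that the transition state would be central holds: the transition state is central. Along the path the bonds change in one stage.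

Turning to charges, the boron end of the shift has B3 with a charge of 0.49 e at the reactant end of the path and B3 with a charge of 0.46 e at the transition state. The methylene end shows C1 with a charge of -0.40 e at the reactant end of the path and C1 with a charge of -0.37 e at the transition state. The oxygen-bearing end shows C5 with a charge of 0.05 e at the reactant end of the path and C5 with a charge of 0.00 e at the transition state.

Final question: how high is the saddle point? Barriers are counted from the minimum at the reactant end of the path; unless something else is named they are given in electronic energy, in the gas phase, at M06-2X/def2-TZVP//B3LYP-D3(BJ)/def2-SVP. Solvent comes up for a moment here. Going from the gas phase to the SMD (solvation model based on density) continuum model of toluene at B3LYP-D3(BJ)/def2-SVP, in electronic energy, moves the barrier, counted from the reactant at its lowest located minimum, by 0.2 kcal/mol, which counts as about the same. Going from the gas phase to the SMD (solvation model based on density) continuum model of acetonitrile at B3LYP-D3(BJ)/def2-SVP, in electronic energy, moves the barrier, counted from the reactant at its lowest located minimum, by 0.6 kcal/mol, which counts as about the same. Now the height itself, method by method. On the geometries optimised at B3LYP-D3(BJ)/def2-SVP, the saddle point's and those of the minima on both sides, the barrier in electronic energy above the minimum at the reactant end of the path in the gas phase comes to 43.6 kcal/mol at B3LYP-D3(BJ)/def2-SVP, 45.0 kcal/mol at B3LYP-D3(BJ)/6-31G(d), 41.3 kcal/mol at M06-2X/6-311+G(d,p), 41.5 kcal/mol at ωB97X-D/def2-SVP and 42.1 kcal/mol at M06-2X/def2-TZVP. The blind forecast of 34.0 kcal/mol for the barrier in electronic energy above the minimum at the reactant end of the path at M06-2X/def2-TZVP//B3LYP-D3(BJ)/def2-SVP in the gas phase was 8.1 kcal/mol too low.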